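Start with what hangs on the ring of `C[c:6]1[n:9][n:2][n:7](-c2cccc(C3OCCO3)c2)[n:4]1`. C6, the one ring carbon, carries a methyl group. N7 carries a benzene ring, and that benzene ring has a cyclic acetal at the position meta to N7: a five-membered ring of two oxygens, two methylene carbons and the acetal carbon, which is bonded to the benzene ring. The other three ring atoms, N9, N2 and N4, are bare nitrogens with no substituent. Going round the ring, the atoms run C6, N9, N2, N7, N4, and N4 is bonded back to C6. C6 therefore sits between two bare nitrogens, and N7 sits between N2 and N4.

The reaction as drawn is `C[c:6]1[n:9][n:2][n:7](-c2cccc(C3OCCO3)c2)[n:4]1>>C[C:6]#[N+:4][N-:7]c1cccc(C2OCCO2)c1.[N:9]#[N:2]`.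

As drawn, from left to right, this step is a loss of dinitrogen from a 2,5-disubstituted tetrazole to a nitrile imine.

One neutral molecule goes in, and two come out: `C[C:6]#[N+:4][N-:7]c1cccc(C2OCCO2)c1` and `[N:9]#[N:2]`. Two ring bonds break in this step, C6-N9 and N7-N2. Cutting these two takes out the neighbouring atoms N9 and N2, still bonded to each other, and the five-membered ring of the tetrazole is gone. N2-N9 is drawn as a triple bond in the dinitrogen, and each of these two atoms now bears nothing but the other. What remains is an open chain of C6, N4 and N7, with the methyl group still on C6 and the benzene ring still on N7. C6-N4 is drawn there as a triple bond, N4 bears a formal positive charge and N7 a formal negative charge. No bond changes in the benzene ring or in the acetal.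

Both barriers are electronic energies in the gas phase, counted from the reactant at its lowest located minimum, on geometries from B3LYP-D3(BJ)/def2-SVP.

Between B3LYP-D3(BJ)/def2-SVP and ωB97M-V/def2-TZVP this step's barrier moves by +7.5 kcal/mol: from 39.1 kcal/mol to 46.6 kcal/mol.

The class's own record, 171 steps computed alike: a median move of +7.9 kcal/mol, eight of ten from +7.0 kcal/mol to +9.0 kcal/mol: this step lies inside that span.

What to allow for on a next step of this class computed alike: 1.1 kcal/mol around the barrier at B3LYP-D3(BJ)/def2-SVP with the class's median added, as in eight of ten or more of these steps.

This step's own sum, 47.0 kcal/mol, misses its barrier at ωB97M-V/def2-TZVP by 0.4 kcal/mol: within the allowance; without the median added the miss is 7.5 kcal/mol; this step is one of the 171 steps counted.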